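Take the drawing and read it with me: `c1c(c2c(cc1)cccc2)/[CH:3]=[CH:5]/C(c1ccc(cc1)O)=O.[CH:6]1[CH:9]=[CH:4]C[CH:1]=1>>[CH:6]1[C@H:1]2[C@@H:5]([C@H:3]([C@@H:4]([CH:9]=1)C2)c1c2ccccc2ccc1)C(c1ccc(cc1)O)=O`. What sits on the reacting atoms? C5 and C3 are the two alkene carbons of the substrate. C5 carries a carbonyl group, and that carbonyl group bears a benzene ring with a hydroxyl group para to it. C3 carries a naphthyl group. The cyclopentadiene is a ring of five carbons. Its double bonds are C4-C9 and C6-C1, and its methylene group links C4 and C1.

Which bonds have to change? C3-C4 forms, and C5-C1 forms. C5-C3 becomes a single bond, C4-C9 and C6-C1 each drop to a single bond, and C9-C6 turns into a double bond. As drawn, the step is a Diels-Alder reaction.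

What would you expect from the structures? The forecaster was shown the structures, the changing bonds, the method and what was asked, but no number. The forecaster reasoned that the cyclopentadiene would supply electrons and that the substrate would accept them. The forecaster expected C3 to be the more electrophilic alkene end, because charge at C5 could spread into the ketone. That should make C3-C4 the shorter forming bond at the transition state. The forecaster argued that the naphthyl group would offset part of this bias, and that the hydroxyl group would soften it further.

For the barrier, the forecaster thought cyclopentadiene a very reactive diene. It reasoned that the alkene would have to give up stabilization from the naphthyl group and the carbonyl group, which should raise the barrier. It expected attractive contact between the large aromatic surfaces and the diene to pull the energy down again.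

Now to the calculation. OrbMol v2 (a neural network potential) provided both energies and geometries. The potential mimics ωB97M-V with def2-TZVPD. A small network taught on like steps at the potential's target DFT level corrected both geometries and energies. Values are gas-phase electronic energy, counted from the isolated molecules. Bond orders (Wiberg) and charges are those of GFN2-xTB.

How long are the forming bonds? The saddle point shows 2.19 Å for C3-C4 and 2.19 Å for C5-C1. The forecast of 2.17 Å for C3-C4 lay 0.02 Å too short. The forecast of 2.36 Å for C5-C1 turned out 0.17 Å too long.

And the bond orders at the transition state? For the forming bonds you read C3-C4 with a bond order of 0.32 and C5-C1 with a bond order of 0.32. The alkene of the substrate shows C5-C3 with a bond order of 1.42. In the diene ring you find C4-C9 with a bond order of 1.45, C9-C6 with a bond order of 1.40 and C6-C1 with a bond order of 1.46.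

How high is the climb? The calculation shows a 14.7 kcal/mol barrier. The blind guess of 13.0 kcal/mol for the barrier was 1.7 kcal/mol too low. The barrier comes from a single initial conformer.

Where does the step end? You find C3-C4 at 1.57 Å at the product end of the path and C5-C1 at 1.55 Å at the product end. The balance of the step is a reaction energy of -29.2 kcal/mol between the isolated, relaxed molecules of the two sides. The carbonyl group on the alkene lies away from the diene (exo), and the other approach is not told here.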